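In `c1ccc([N+:7](=[CH2:4])[O-:6])cc1.N#CC[CH:5]=[CH2:2]>>N#CC[C@H:5]1[O:6][N:7](c2ccccc2)[CH2:4][CH2:2]1`, which bonds have to be made and broken between the labelled atoms, and how far does the barrier depend on the calculation behind it?

The step drawn here, read from left to right, is a 1,3-dipolar cycloaddition of a nitrone to an alkene.

Two bonds have to be made: C4-C2 and O6-C5. No bond is lost outright, but two drawn double bonds give way: C4-N7 drops to a single bond, and C2-C5 drops to a single bond.

Now take the two molecules in turn. The left-hand molecule is the nitrone. Its N7 carries a formal positive charge and has three neighbours: the methylene carbon C4, joined by the double bond; O6, joined by a single bond and carrying a formal negative charge; and a phenyl ring. The reacting ends of this molecule are C4 and O6, with N7 between them.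

The right-hand molecule is the alkene. C2 is its methylene end, with two hydrogens. C5 has one hydrogen and a cyanomethyl group, a methylene carbon that carries the cyano group. The cyano group and the phenyl ring take no part in the bond changes.

The two methylene ends, C4 and C2, are the carbons that join, and O6 goes to C5, the carbon with the chain. At the saddle point the reacting atoms form a ring of five atoms, and the transition state is exo.

The product holds a new saturated five-membered ring of O6, N7, C4, C2 and C5. C5 now bears O6, C2, its hydrogen and the cyanomethyl group, and N7 bears O6, C4 and the phenyl ring, with no formal charge left on N7 or O6.

Electronic energies in the gas phase, barriers from the complex of the two partners; both levels on geometries from B3LYP-D3(BJ)/def2-SVP. A complex of the two molecules lies 9.6 kcal/mol below them at B3LYP-D3(BJ)/def2-SVP, and the saddle point 0.6 kcal/mol below them: counted from the separated molecules the barrier would be negative, so the barriers here count from the complex. The depth of the complex is no sharp number here: in a double-zeta basis close partners borrow each other's basis functions, and that lowers both the complex and the transition state by a few kcal/mol against the separated molecules. The barrier of this step: 9.0 kcal/mol at B3LYP-D3(BJ)/def2-SVP; 11.6 kcal/mol at B3LYP-D3(BJ)/def2-TZVP; the move, +2.6 kcal/mol. Of its class 386 steps are computed alike: for them that move has a median of +2.5 kcal/mol, and eight of ten lie between +1.7 kcal/mol and +3.1 kcal/mol: this step lies inside that span. A next step of this class computed alike: its barrier at B3LYP-D3(BJ)/def2-SVP plus the class's median, give or take 0.8 kcal/mol, is what to expect at B3LYP-D3(BJ)/def2-TZVP: it held in eight of ten or more of these steps. On this step itself 9.0 kcal/mol with the median added gives 11.5 kcal/mol, 0.1 kcal/mol from the 11.6 kcal/mol at B3LYP-D3(BJ)/def2-TZVP: within that allowance; taken as it is, the barrier at B3LYP-D3(BJ)/def2-SVP misses that at B3LYP-D3(BJ)/def2-TZVP by 2.6 kcal/mol; this step is itself among the 386 steps counted.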